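Note to self, groups at the reacting atoms straight from the drawing: in `CC(=O)c1ccc(N=[C:9]=[N:7]C)cc1.[O:4]=[CH:8][OH:1]>>CC(=O)c1ccc(/N=[C:9](/[NH:7]C)[O:4][CH:8]=[O:1])cc1` N7 carries a methyl group, C8 carries a hydrogen, and O1 carries H1. The unlabelled nitrogen on the other side of C9 carries a benzene ring, with an acetyl group para to that nitrogen. Counting from C9, the ring carbon is two bonds away, and the acetyl group stands at the far end of the ring. The step drawn here, read from left to right, is an addition of a carboxylic acid to a carbodiimide over a ring of six, giving the O-acylisourea.

Left side, two molecules. `C[N:7]=[C:9]=Nc1ccc(C(C)=O)cc1` is the carbodiimide, with C9 as its central carbon and N7 as its methyl-bearing nitrogen. `[O:4]=[CH:8][OH:1]` is formic acid: O4 is its carbonyl oxygen, O1 its hydroxyl oxygen, and H1 its acidic hydrogen. Right side, one molecule, `C[NH:7]/[C:9](=N/c1ccc(C(C)=O)cc1)[O:4][CH:8]=[O:1]`. All three species are drawn neutral, with no formal charges. Two bonds are new on the product side: C9-O4 forms between the carbodiimide carbon and the carbonyl oxygen of the acid, and N7-H1 forms at the methyl-bearing nitrogen. One bond is gone: O1-H1 breaks. The remaining changes in the drawing are changes of bond type. N7-C9 drops to a single bond. O4-C8 drops to a single bond as well, leaving O4 as the bridging oxygen between C9 and C8. C8-O1 rises to a double bond, and O1 is now the carbonyl oxygen of a formyl group.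

A single level serves throughout, B3LYP-D3(BJ)/def2-SVP in the gas phase, for geometries and harmonic frequencies too; the two reaction energies told here are taken between the separate, relaxed molecules of the two sides, as the product side's energy less the reactant side's; throughout this class two molecules become one. The electronic reaction energy of this step, -20.7 kcal/mol, becomes -17.9 kcal/mol with zero-point energy: the correction amounts to +2.8 kcal/mol. The correction is a change in zero-point energy, the energy that every vibration keeps even at absolute zero: two molecules end as one, so free motion has turned into further vibrations, and the product side holds more zero-point energy. For the 30,156 computed steps of whatever class in which two molecules become one, the largest with 28 non-hydrogen atoms, the median of the corrections is +4.5 kcal/mol and four in five fall between +3.4 kcal/mol and +5.6 kcal/mol; for a similar step of a class not counted here the rule by the count of molecules says: add 4.5 kcal/mol to its electronic reaction energy; margin 1.1 kcal/mol. That count is mostly of cycloadditions, though, and a whole class of any kind can lie outside its margin. The 71 steps counted for this class have their median correction at +2.7 kcal/mol, and four in five of the corrections lie between +2.5 kcal/mol and +3.0 kcal/mol; this step lies inside that range. Knowing the class sharpens the estimate: add 2.7 kcal/mol to the electronic reaction energy of a further step to reach the one with zero-point energy, margin 0.3 kcal/mol, that range's farthest reach from its median, which covers at least four in five of the counted steps; the two margins come from how far the corrections scatter; the error of the level itself is in neither. On this step, by the count of molecules alone, -20.7 kcal/mol plus 4.5 kcal/mol gives -16.2 kcal/mol, which lies 1.7 kcal/mol from the computed -17.9 kcal/mol: outside the count's margin of 1.1 kcal/mol. The class's rule on this step: -20.7 kcal/mol plus 2.7 kcal/mol gives -18.0 kcal/mol, which lies 0.1 kcal/mol from the computed -17.9 kcal/mol, inside the class's margin of 0.3 kcal/mol; the nearer estimate is the class's.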